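`C[C:7]([CH:8]=[CH2:2])=[CH2:3].[CH2:5]=[S:1]>>C[C:7]1=[CH:8][CH2:2][CH2:5][S:1][CH2:3]1`

`C[Si](C)(C)O[C:7]([CH:8]=[CH2:2])=[CH2:3].[CH2:5]=[S:1]>>C[Si](C)(C)O[C:7]1=[CH:8][CH2:2][CH2:5][S:1][CH2:3]1`

Each of the two reactions drawn here, read from left to right, is a hetero-Diels-Alder reaction of a diene with a thiocarbonyl compound.

The one change between the two structures is the group on C7: the methyl member carries a methyl group there, and the trimethylsiloxy member a trimethylsiloxy group, bound to C7 through its oxygen, with three methyl groups on its silicon. Each diene is a chain of four carbons, C2, C8, C7 and C3, with double bonds C2-C8 and C7-C3 at its two ends and a single bond C8-C7 between them. C2 and C3 are unsubstituted methylene ends, and C8 bears one hydrogen. The partner in both members is thioformaldehyde, with a double bond C5-S1. Two bonds form, C2-C5 and C3-S1, and no pair of bonded atoms comes apart. C2-C8, C7-C3 and C5-S1 each drop to a single bond, and C8-C7 rises to a double bond. The varied group stands on an inner carbon of the diene: C7 forms no new bond itself, and it is directly bonded to C3, which forms the bond to sulfur. Each product is a six-membered ring of five carbons and one sulfur, which still carries the varied group on C7.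

All barriers here are electronic energies in the gas phase; a gap is called only where it is larger than 1.0 kcal/mol; the geometries come from B3LYP-D3(BJ)/def2-SVP for both levels; either member's barrier starts from the separated molecules.

The methyl member comes to a barrier of 6.5 kcal/mol at M06-2X/def2-TZVP, the trimethylsiloxy member to one of 5.0 kcal/mol: the two lie 1.5 kcal/mol apart, and the trimethylsiloxy member has the lower barrier.

For the methyl member the barrier at ωB97M-V/def2-TZVP is 7.5 kcal/mol, for the trimethylsiloxy member it is 6.3 kcal/mol: the two lie 1.2 kcal/mol apart, and the trimethylsiloxy member has the lower barrier.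

The methyl member's barrier moves by +1.0 kcal/mol from M06-2X/def2-TZVP to ωB97M-V/def2-TZVP, the trimethylsiloxy member's by +1.3 kcal/mol; the gap between the two, counted as the trimethylsiloxy member's barrier less the methyl member's, changes from -1.5 kcal/mol to -1.2 kcal/mol, by 0.3 kcal/mol.

Taking the counted pairs of the class together, 99 pairs of 135 reactions, barriers move by 0.7 kcal/mol in the median, gaps by 0.2 kcal/mol, each taken without its sign; in eight of ten pairs the gap moves by 0.3 kcal/mol at most; the order that is called at M06-2X/def2-TZVP, in 68 pairs, stands at ωB97M-V/def2-TZVP in 63, is turned round in none and is too close to call in 5; the class's count takes in this pair too.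

When a further pair of the class is taken up, take the gap at M06-2X/def2-TZVP as the estimate of the gap at ωB97M-V/def2-TZVP, usually to within 0.3 kcal/mol; the barriers themselves move at least twice as far: 0.7 kcal/mol in the median against 0.2 kcal/mol; none of these numbers says how accurate either level is.

Here the gap moves by 0.3 kcal/mol, which is within the allowance of 0.3 kcal/mol; the trimethylsiloxy member has the lower barrier at M06-2X/def2-TZVP and at ωB97M-V/def2-TZVP alike: the order holds.

How often such an estimate holds was counted on some computed cases of the class; for further cases it may hold less often.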